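On seeing the two structures, the forecaster thought of a ring closure in a single pass with no intermediate. The drawn molecules are these: partner A is `[O-:2][N+:6]#[C:5]Br`, which bears O2, C5 and N6, and partner B is `[CH2:1]=[CH:4]C(=O)C1CC1`, which bears C1 and C4. In the product `O=C(C1CC1)[C@@H:4]1[CH2:1][O:2][N:6]=[C:5]1Br` the new ring counts five atoms as drawn. C5-C4 forms and O2-C1 forms, and the cyclopropyl ketone group stands on C4, the inner carbon of the vinyl group.

How high would the climb be? The forecaster reasoned that the acyl group would draw electron density from the vinyl group, so that partner A should act mainly as the giver of electrons. It reasoned that the carbon end of partner A would reach most naturally for the outer carbon C1. Bonding to C4 was thought to be the electronically poorer pairing, and the forecaster expected a somewhat raised barrier from it. Against that, the forecaster judged additions of this kind to be easy by nature, and it expected the bromine to do no great work.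

How would the two new bonds stand at the saddle point? The forecaster expected the carbon-carbon contact to be the stronger interaction and to run ahead of the other. It therefore guessed a shorter distance for that bond, and it expected the oxygen-carbon contact to trail at a longer distance.

Where on the path would the saddle point lie? The forecaster argued that both partners would be clearly engaged while both distances should still exceed final bond lengths. With heat released on ring closure and a middling climb, the forecaster concluded that the transition state would be central.

Now to the computed geometry. The reacting atoms form a ring of five atoms, with the ketone's carbonyl group turned s-cis to the reacting double bond beside it, and the optimised saddle point has C5-C4 measuring 2.32 Å at the transition state. On this carbon-carbon contact, the forecast of 2.20 Å for C5-C4 is 0.12 Å shorter than the calculated value and counts as a hit.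

The other new bond comes next. The same structure shows O2-C1 measuring 2.24 Å. The forecast of 2.35 Å for O2-C1 is 0.11 Å longer than the calculated value and counts as a hit. The guess that the carbon-carbon contact would be the shorter one, however, does not hold.

What does the climb cost? A convention is needed at this point: what follows is electronic energy at ωB97M-V/def2-TZVP on geometries from B3LYP-D3(BJ)/def2-SVP in the gas phase wherever nothing else is named, with each barrier counted from the complex of the two partners. One way to look at the cost is to split it between the molecules, and here the 14.7 kcal/mol of electronic energy to distort partner A, the 2.8 kcal/mol of electronic energy to distort partner B and the electronic interaction energy of -14.1 kcal/mol between them add up to the barrier of 3.4 kcal/mol in electronic energy above the separated molecules at B3LYP-D3(BJ)/def2-SVP in the gas phase. The choice of functional is the next matter. The saddle point stands at a 9.5 kcal/mol barrier in electronic energy above the complex of the two partners at PBE0-D3(BJ)/def2-TZVP//B3LYP-D3(BJ)/def2-SVP in the gas phase, and another functional yields a 13.1 kcal/mol barrier in electronic energy above the complex of the two partners at ωB97X-D/def2-SVP//B3LYP-D3(BJ)/def2-SVP in the gas phase. The reference calculation arrives at a 12.5 kcal/mol barrier in electronic energy above the complex of the two partners at ωB97M-V/def2-TZVP//B3LYP-D3(BJ)/def2-SVP in the gas phase. For this quantity, the blind forecast of 14.0 kcal/mol for the barrier in electronic energy above the complex of the two partners at ωB97M-V/def2-TZVP//B3LYP-D3(BJ)/def2-SVP in the gas phase lies 1.5 kcal/mol over the calculated value and counts as a hit.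

What lies at the far end of the path? The calculation finds a reaction energy in electronic energy between the minima at the two ends of the path at ωB97M-V/def2-TZVP//B3LYP-D3(BJ)/def2-SVP in the gas phase that comes to -50.7 kcal/mol.

How far have the bonds come at the saddle point? A word on the measure: bond orders are Wiberg bond orders in the IAO basis and charges are IAO charges, at B3LYP-D3(BJ)/def2-SVP. By that measure C5-C4 has covered 24% of the way to its product bond order at the transition state, and O2-C1 has covered 26% of the way to its product bond order. Over the pair, the two forming bonds have made 25% of their change in bond order on average. As to the place of the saddle point on the path, the blind forecast that the transition state would be central does not hold: this is an early transition state.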